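`C[C@H:1]([O:6]O)[C:9](O)=[O:2]`

Take the ring of four reacting atoms at the saddle point, C1, O6, C9 and O2, and read those atoms off this reaction: `C[C@H:1]([O:6]O)[C:9](O)=[O:2]>>C[C@H:1]1[O:2][C@@:9]1(O)[O:6]O`. Two carbon-oxygen bonds form, a carbon-oxygen bond breaks and a carbon-oxygen double bond becomes a single bond: this pattern the step shares with the other members of its class, steps that start from one molecule, all from two public data sets, all recomputed at one level. The sorting looks at the changing bonds and at which of them share an atom, at nothing beyond in the molecule; the members hold up to 10 non-hydrogen atoms.

What do you have in the reactant? You have a propanoic acid chain with a hydroperoxy group on it. C9 is the carbon of the carboxylic acid group, and you see it drawn with a hydroxyl group and a double bond to O2. Next to it stands C1, a stereocentre as drawn, which bears a methyl group, one hydrogen and the hydroperoxy group. That group is attached through O6, and O6 is bonded to a further oxygen that carries a hydrogen. Which bonds change? C1-O6 breaks and C9-O6 forms, so the hydroperoxy group stands on C9 in the product. C1-O2 forms, and C9-O2 drops to a single bond. What is new in the product? You find a three-membered ring of C1, O2 and C9, with C1 bearing the methyl group and the hydrogen, and C9 bearing a hydroxyl group and the hydroperoxy group.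

In this class one molecule passes through the saddle point; level, geometries and harmonic frequencies: B3LYP-D3(BJ)/def2-SVP, gas phase; both barriers count from the minimum at the reactant end of the path. At absolute zero the vibrations still hold energy, the zero-point energy; its change up to the saddle point corrects the electronic barrier. This step's barrier goes from 78.3 kcal/mol in electronic energy to 75.0 kcal/mol with zero-point energy: by -3.3 kcal/mol. 65 of this class's steps give a median correction of -1.8 kcal/mol; their middle four fifths span -3.2 kcal/mol to -1.1 kcal/mol; the step told here lies under that range. A margin of 1.4 kcal/mol around the electronic barrier less 1.8 kcal/mol took in at least four in five of these steps: keep it for a further step. What the median correction gives here, 76.5 kcal/mol, misses the computed 75.0 kcal/mol by 1.5 kcal/mol: outside the margin.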